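The forecaster could see the drawn structures and which bonds change, and it could see no number from the calculation. It had this step before it: `c1c([c:6](OCC(Nc2nc(cs2)-c2ccc(cc2)Cl)=O)[cH:8][cH:5]c1F)F.F[C:9](F)F>>c1(ccc(cc1)-c1csc(n1)NC(CO[C:6]1[C@@H:8]([C:9](F)(F)F)[CH:5]=C(F)C=C1F)=O)Cl`. The substrate is `c1(F)cc(c(cc1)OCC(Nc1scc(n1)-c1ccc(cc1)Cl)=O)F`, and its partner is the trifluoromethyl radical, `F[C](F)F`.

What changes in the drawing? In the substrate, the ring carbon C8 bears a hydrogen and stands between C6 and C5, and C6 bears the ether oxygen. In the product, C8 carries a hydrogen and the trifluoromethyl group, and C8-C9 is the new bond. C6-C8 and C8-C5 are drawn as single bonds in the product.

As drawn, the step is an attack of a small carbon radical on a carbon of a six-membered aromatic ring.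

How high should the barrier be, and how long the forming bond? The forecaster judged the trifluoromethyl radical to be reactive and strongly electron-poor. It reasoned that the oxygen on C6 should donate into the ring and should lower the barrier. It expected the two ring fluorines to offset this slightly. The forecaster argued that this polar match should keep the electronic barrier low. It reasoned that two separated species becoming one should add a free-energy cost from lost translational and rotational entropy. The forecaster also reasoned that the new carbon-carbon bond should more than repay what the ring would give up. It concluded that the transition state should be early. It pictured C9 well beyond single-bond distance from C8.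

Now the energies. The scale is gas-phase free energy (298 K and 1 atm, low modes after Grimme), from the separate molecules. The coordinates and energies were produced by a neural network potential, OrbMol v2.

What separates the two sides? Between them lies a -8.4 kcal/mol reaction energy, between the isolated, relaxed molecules of both sides.

And how high is the climb? The step has a barrier of 15.6 kcal/mol. The blind guess of 11.5 kcal/mol for the barrier was 4.1 kcal/mol too low. The barrier is that of a single starting conformer.

What happens to the ring bonds at C8? The optimised structures give C6-C8 at 1.39 Å at the start of the path, with C8-C5 of length 1.39 Å at the path's reactant end. Next stands C6-C8 at 1.41 Å at the saddle point, with C8-C5 at 1.42 Å at the saddle. The other side of the step has a C6-C8 length of 1.50 Å at the product end, with C8-C5 measuring 1.50 Å at the product end of the path.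

The new bond remains, with C8-C9 of length 1.54 Å at the path's product end. Against that stands C8-C9 at 2.19 Å at the saddle. The forecast of 2.30 Å for C8-C9 came out 0.11 Å too long. The potential aims to copy ωB97M-V/def2-TZVPD. A shift fitted to DFT on related steps raised the energy of the separated reactants by four tenths of a kcal/mol.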